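How long are the forming bonds at the transition state of the step `FC(F)(F)/[CH:2]=[CH:9]/[CH:5]=[CH2:8].Brc1ccc(C[CH:6]=[O:3])cc1>>FC(F)(F)[C@H:2]1[CH:9]=[CH:5][CH2:8][O:3][C@H:6]1Cc1ccc(Br)cc1`, where on the path does that transition state stand, and how high is its barrier?

On seeing the structures the forecaster thought of a carbonyl group as a weak partner for a neutral diene with no Lewis acid present. As drawn, from left to right, this step is a hetero-Diels-Alder reaction of a diene with a heterodienophile. Partner A is `[CH2:8]=[CH:5]/[CH:9]=[CH:2]/C(F)(F)F`, which bears C2, C5, C8 and C9, and partner B is `[O:3]=[CH:6]Cc1ccc(Br)cc1`, which bears O3 and C6.

C2 carries the trifluoromethyl group and sits at one end of the diene chain, C8 is the methylene end at the other, and C9 and C5 are the two inner carbons. C6 is the carbonyl carbon and bears the bromobenzyl group, and O3 is the carbonyl oxygen. As drawn, C2-C6 forms and C8-O3 forms, which closes a six-membered ring holding one oxygen. In that ring C2 and C6 are neighbours, and O3 is joined to both C6 and C8. C9-C5 rises to a double bond, while C2-C9, C5-C8 and C6-O3 each drop to a single bond.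

The forecaster reasoned that the trifluoromethyl group would pull electron density out of partner A and weaken its donation into the carbonyl group. It thought the group on C6 would bring no electronic help to partner B. Both points should push the barrier up with no catalyst present. The forecaster expected the two forming bonds to be unequal at the transition state. It reasoned that C2 would attack the electrophilic carbon C6, so C2-C6 should be the more advanced bond. It judged O3 a poor acceptor, so C8-O3 should form later in the motion and stay the longer one. The forecaster concluded that the transition state would be central, with both bonds partly formed.

The calculation now takes these questions in turn. The transition state on this path is endo, with the reacting atoms in a ring of six. The optimised structure is a genuine saddle point with a single imaginary frequency of 527i cm-1. Turning to the carbon-carbon bond, the structure has C2-C6 measuring 2.08 Å at the transition state, and the forecast of 2.05 Å for C2-C6 is 0.03 Å shorter than the calculated value and counts as a hit. The carbon-oxygen bond closing the ring shows C8-O3 measuring 1.99 Å; the forecast of 2.35 Å for C8-O3 is 0.36 Å longer than the calculated value. The guess that C8-O3 would stay the longer forming bond does not hold. The finished ring has C2-C6 measuring 1.55 Å at the product end of the path and C8-O3 measuring 1.42 Å. In the motion across the saddle point, of the stretching of the two forming bonds in the imaginary mode, C2-C6 makes up 52%, and of the stretching of the two forming bonds in the imaginary mode, C8-O3 makes up 48%.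

Bond orders are the next measure. The bond orders are of Wiberg's kind, in the IAO basis and the charges are IAO charges, at B3LYP-D3(BJ)/def2-SVP. The two new bonds appear as C2-C6 with a bond order of 0.45 at the transition state and C8-O3 with a bond order of 0.38. The diene chain shows C9-C5 with a bond order of 1.44, C2-C9 with a bond order of 1.37 and C5-C8 with a bond order of 1.44. In the carbonyl group the calculation has C6-O3 with a bond order of 1.43. C2-C6 has covered 47% of the way to its product bond order, and C8-O3 has covered 39% of the way to its product bond order. On average the two forming bonds stand at 43% of their change in bond order, with a synchronicity of 0.91 at the transition state. Along the path the bonds change in one stage. For the position of the transition state, the blind forecast that the transition state would be central holds: the transition state is central.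

The energy comes last. For this part of the answer, unless something else is named, an energy here is an electronic energy at ωB97M-V/def2-TZVP on geometries from B3LYP-D3(BJ)/def2-SVP in the gas phase and a barrier is counted from the separated molecules. The frontier orbitals of the two partners open it: the gap from the HOMO of partner A to the LUMO of partner B at B3LYP-D3(BJ)/def2-SVP, 6.2 eV, is larger than the gap from the HOMO of partner B to the LUMO of partner A at B3LYP-D3(BJ)/def2-SVP, 4.8 eV. Next is the charge carried across: partner A has given up 0.16 e of charge at the transition state, and partner B has taken up 0.16 e of charge at the transition state. The climb can be split into the cost of distorting the partners and their interaction: the 28.5 kcal/mol of electronic energy to distort partner A, the 13.9 kcal/mol of electronic energy to distort partner B and the electronic interaction energy of -27.6 kcal/mol between them add up to the barrier of 14.8 kcal/mol in electronic energy above the separated molecules at B3LYP-D3(BJ)/def2-SVP in the gas phase. Over the whole step the calculation has a -27.0 kcal/mol reaction energy in electronic energy between the separate, relaxed molecules of the two sides at ωB97M-V/def2-TZVP//B3LYP-D3(BJ)/def2-SVP in the gas phase. A continuum medium is the one further test on the climb. Going from the gas phase to the SMD (solvation model based on density) continuum model of toluene at B3LYP-D3(BJ)/def2-SVP, in electronic energy, raises the barrier, counted from the separated molecules, by 2.3 kcal/mol. Going from the gas phase to the SMD (solvation model based on density) continuum model of acetonitrile at B3LYP-D3(BJ)/def2-SVP, in electronic energy, raises the barrier, counted from the separated molecules, by 3.4 kcal/mol. Last comes the barrier itself across the methods used. The barrier in electronic energy above the separated molecules in the gas phase, always with the saddle point and the minima on both sides as optimised at B3LYP-D3(BJ)/def2-SVP, comes to 14.8 kcal/mol at B3LYP-D3(BJ)/def2-SVP, 13.9 kcal/mol at B3LYP-D3(BJ)/6-31G(d), 22.4 kcal/mol at M06-2X/def2-TZVP, 13.4 kcal/mol at PBE0-D3(BJ)/def2-SVP and 22.2 kcal/mol at ωB97M-V/def2-TZVP. The blind forecast of 32.0 kcal/mol for the barrier in electronic energy above the separated molecules at ωB97M-V/def2-TZVP//B3LYP-D3(BJ)/def2-SVP in the gas phase lies 9.8 kcal/mol over the calculated value.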